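Left side, `CC[B:9](CC)[CH2:6]/[CH:3]=[CH:2]/c1ccco1`: B9 carries two ethyl groups and the methylene carbon C6, C6 is bonded to C3, C3 is double-bonded to C2, and C2 carries the furan ring. Right side, `CC[B:9](CC)[C@H:2](c1ccco1)[CH:3]=[CH2:6]`: B9 keeps its two ethyl groups but now sits on C2, the carbon that bears the furan ring, and C3 and C6 make up a terminal vinyl group. Reading across the two drawings: B9-C2 forms, B9-C6 breaks, C6-C3 rises to a double bond and C3-C2 drops to a single bond. The furan ring is drawn alike on both sides.

The step drawn here, read from left to right, is a 1,3-borotropic shift of an allylboron compound.

Questions for these notes. How high is the barrier of this one saddle point? How far does the number move when the kind of energy changes? And from which starting point is it counted?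

The convention comes before any number: unless something else is named, an energy here is an electronic energy at ωB97M-V/def2-TZVP on geometries from B3LYP-D3(BJ)/def2-SVP in the gas phase, and a barrier is counted from the reactant at its lowest located minimum. On that footing the calculation gives a barrier in electronic energy above the reactant at its lowest located minimum at ωB97M-V/def2-TZVP//B3LYP-D3(BJ)/def2-SVP in the gas phase that comes to 12.2 kcal/mol. This is my reference figure, the bare electronic one.

Now the kinds of energy, one at a time. Zero-point energy is the vibrational energy that every molecule keeps even in its lowest vibrational state. With that term included, the saddle point stands at a barrier in electronic energy with zero-point energy above the reactant at its lowest located minimum at ωB97M-V/def2-TZVP//B3LYP-D3(BJ)/def2-SVP in the gas phase that comes to 13.5 kcal/mol. For the shift itself, going from electronic energy to electronic energy with zero-point energy at B3LYP-D3(BJ)/def2-SVP in the gas phase raises the barrier, counted from the reactant at its lowest located minimum, by 1.3 kcal/mol.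

Enthalpy is the next stop, and here I note a barrier in enthalpy above the reactant at its lowest located minimum at ωB97M-V/def2-TZVP//B3LYP-D3(BJ)/def2-SVP in the gas phase that comes to 12.5 kcal/mol. For this move, going from electronic energy to enthalpy at B3LYP-D3(BJ)/def2-SVP in the gas phase moves the barrier, counted from the reactant at its lowest located minimum, by 0.3 kcal/mol, which counts as about the same.

Free energy comes after that. The harmonic treatment yields a barrier in free energy (harmonic, 1 atm) above the reactant at its lowest located minimum at ωB97M-V/def2-TZVP//B3LYP-D3(BJ)/def2-SVP in the gas phase that comes to 16.9 kcal/mol. As a shift, going from electronic energy to free energy (harmonic, 1 atm) at B3LYP-D3(BJ)/def2-SVP in the gas phase raises the barrier, counted from the reactant at its lowest located minimum, by 4.7 kcal/mol.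

Next I swap the treatment of the low modes, which brings a barrier in free energy (low modes after Grimme, 1 atm) above the reactant at its lowest located minimum at ωB97M-V/def2-TZVP//B3LYP-D3(BJ)/def2-SVP in the gas phase that comes to 15.4 kcal/mol. The matching shift: going from electronic energy to free energy (low modes after Grimme, 1 atm) at B3LYP-D3(BJ)/def2-SVP in the gas phase raises the barrier, counted from the reactant at its lowest located minimum, by 3.2 kcal/mol.

The standard state is the final item among the kinds. Changing it in the harmonic treatment gives a barrier in free energy (harmonic, 1 M) above the reactant at its lowest located minimum at ωB97M-V/def2-TZVP//B3LYP-D3(BJ)/def2-SVP in the gas phase that comes to 16.9 kcal/mol. Its partner for the low modes after Grimme is a barrier in free energy (low modes after Grimme, 1 M) above the reactant at its lowest located minimum at ωB97M-V/def2-TZVP//B3LYP-D3(BJ)/def2-SVP in the gas phase that comes to 15.4 kcal/mol.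

Now the starting point. Only one molecule is drawn on the left, so there are no two partners to pull apart. Every barrier so far stands on the reactant at its lowest located minimum. The minimum at the reactant end of the path is a starting point of its own. Counted from there, the path has a barrier in electronic energy above the minimum at the reactant end of the path at ωB97M-V/def2-TZVP//B3LYP-D3(BJ)/def2-SVP in the gas phase that comes to 11.2 kcal/mol.

Where does the step lead? The calculation finds a reaction energy in electronic energy between the minima at the two ends of the path at ωB97M-V/def2-TZVP//B3LYP-D3(BJ)/def2-SVP in the gas phase that comes to 3.8 kcal/mol. The path also shows a reaction energy in electronic energy between the minima at the two ends of the path at B3LYP-D3(BJ)/def2-SVP in the gas phase that comes to 6.2 kcal/mol.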